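`C/[N+:10]([CH2-:4])=[CH:6]/c1ccc([N+](=O)[O-])cc1.FC(F)(F)[C:5]#[CH:3]>>C[N:10]1[CH2:4][C:5](C(F)(F)F)=[CH:3][C@H:6]1c1ccc([N+](=O)[O-])cc1`

`C/[N+:10]([CH2-:4])=[CH:6]/[C:9](C)=[O:1].FC(F)(F)[C:5]#[CH:3]>>C[N:10]1[CH2:4][C:5](C(F)(F)F)=[CH:3][C@@H:6]1[C:9](C)=[O:1]`

The two reactions shown share their class: either one, taken from left to right as drawn, is a 1,3-dipolar cycloaddition of an azomethine ylide to an alkyne.

One group is changed between the two drawings: the 4-nitrophenyl member has a 4-nitrophenyl group on C6, and the acetyl member has an acetyl group there. Each left-hand side holds two molecules. One is the azomethine ylide: N10 carries a methyl group, the methylene end C4 and a double bond to C6. N10 bears a formal positive charge and C4 a formal negative one. The other is the alkyne, with the triple bond C3-C5, a trifluoromethyl group on C5 and a hydrogen on C3.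

Each right-hand side holds one neutral molecule built around a five-membered ring with one nitrogen in it. Two new bonds appear in both members: C6-C3 forms and C4-C5 forms. C3-C5, a triple bond on the left, is a double bond in the ring. The nitrogen-carbon double bond of the ylide is a single bond on the right, and the formal charges on N10 and C4 are gone. No bond is lost outright.

The changed group stands directly on C6, an atom that gets a new bond, on both sides of the arrow. In the 4-nitrophenyl member a carbon of the benzene ring is the atom bonded to C6, and the nitro group stands further off, at the opposite position of that ring. In the acetyl member the carbonyl carbon C9 is bonded to C6, and O1 and the methyl group stand on C9, one atom further off.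

The reaction energies compared are electronic ones, for the gas phase; both reaction energies are defined alike: the difference between the separate, relaxed molecules of the two sides, with the left-hand side subtracted; the same structures, those optimised at B3LYP-D3(BJ)/def2-SVP, are used at both levels; a difference of 1.0 kcal/mol or less is too close to call; above that, the lower reaction energy is the more negative or less positive one.

At M06-2X/def2-TZVP the 4-nitrophenyl member shows a reaction energy of -84.3 kcal/mol, the acetyl member one of -74.2 kcal/mol; the two differ by 10.1 kcal/mol, with the 4-nitrophenyl member the lower.

The 4-nitrophenyl member's reaction energy at ωB97M-V/def2-TZVP amounts to -90.8 kcal/mol, the acetyl member's to -78.8 kcal/mol: a difference of 12.0 kcal/mol, and the 4-nitrophenyl member lies lower.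

Run the acetyl member's reaction forwards and the 4-nitrophenyl member's backwards, on paper: the energy of that exchange is the acetyl member's reaction energy less the 4-nitrophenyl member's.

Putting ωB97M-V/def2-TZVP in place of M06-2X/def2-TZVP shifts the 4-nitrophenyl member's reaction energy by -6.5 kcal/mol and the acetyl member's by -4.6 kcal/mol; with its sign, the difference is +10.1 kcal/mol before and +12.0 kcal/mol after the change, 1.9 kcal/mol apart.

Within the class (876 counted pairs from 582 reactions), this change of level shifts a reaction energy by 5.6 kcal/mol and the difference within a pair by 0.4 kcal/mol, median sizes; in eight pairs out of ten the difference changes by at most 0.9 kcal/mol; a lower member is named at M06-2X/def2-TZVP in 762 pairs; at ωB97M-V/def2-TZVP that member stays lower in 750, gives way in none, and the call is too close in 12; the pairs counted for the class include this pair.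

If a further pair from the class is to be judged, the difference at M06-2X/def2-TZVP serves as the estimate at ωB97M-V/def2-TZVP, to within 0.9 kcal/mol eight times out of ten; the lower member stays the lower in 750 of 762 pairs that can be ranked; single reaction energies are shifted at least twice as much, 5.6 kcal/mol against 0.4 kcal/mol in the median; agreement between the two settings is counted; the accuracy of either level is a separate matter.

This pair's own difference changes by 1.9 kcal/mol between the two settings, outside the rule's 0.9 kcal/mol; the 4-nitrophenyl member stays the lower member, at M06-2X/def2-TZVP and at ωB97M-V/def2-TZVP.

How often such an estimate holds was counted on some computed cases of the class; for further cases it may hold less often.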